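`C/[CH:8]=[C:2](\C)[C:4]#[C:1][NH2:7]`

I begin with the ring. At the saddle point the reacting atoms form a ring of three atoms: C8, C2 and C4. I want to see where that ring comes from, so I read the starting structure, `C/[CH:8]=[C:2](\C)[C:4]#[C:1][NH2:7]`.

C8 carries a methyl group and a hydrogen. It is double-bonded to C2, which carries the other methyl group. C2 is joined to C4. C4 is triple-bonded to C1, and C1 bears the amino nitrogen N7. That is an open chain.

Now the product, `C[CH:8]1[C:4]([C-:1]=[NH2+:7])=[C:2]1C`. C8 is joined to C4, so C8-C4 forms. C2-C8 drops to a single bond. C2-C4 rises to a double bond. Outside the ring, C4-C1 drops to a single bond. N7-C1 rises to a double bond. As drawn, C1 ends with a negative formal charge and N7 with a positive one. I count five bonds that change in this one step.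

The structures tell me what moves. They are silent on the cost. How high is the saddle point above the open chain? And how much does that number move when the functional and the basis set change while the geometries stay as they are?

I need a convention before any energy. Here it is: barriers are counted from the minimum at the reactant end of the path; unless something else is named they are given in electronic energy, in the gas phase, at B3LYP-D3(BJ)/def2-SVP.

I take the geometry's own level as my reference point. For this ring closure the calculation gives a 46.5 kcal/mol barrier in electronic energy above the minimum at the reactant end of the path at B3LYP-D3(BJ)/def2-SVP in the gas phase.

Next I keep the functional and the basis set and leave the dispersion term out. The calculation then gives a 46.4 kcal/mol barrier in electronic energy above the minimum at the reactant end of the path at B3LYP/def2-SVP//B3LYP-D3(BJ)/def2-SVP in the gas phase.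

Then I change both functional and basis set. There the calculation gives a 50.1 kcal/mol barrier in electronic energy above the minimum at the reactant end of the path at M06-2X/def2-TZVP//B3LYP-D3(BJ)/def2-SVP in the gas phase.

The barriers are down. Where does the product end of the path lie? I go through the levels in the same order. The calculation gives a reaction energy of 38.9 kcal/mol in electronic energy between the minima at the two ends of the path at B3LYP-D3(BJ)/def2-SVP in the gas phase. Leaving the dispersion term out, it gives a reaction energy of 39.0 kcal/mol in electronic energy between the minima at the two ends of the path at B3LYP/def2-SVP//B3LYP-D3(BJ)/def2-SVP in the gas phase. With the other functional and basis set it gives a reaction energy of 39.7 kcal/mol in electronic energy between the minima at the two ends of the path at M06-2X/def2-TZVP//B3LYP-D3(BJ)/def2-SVP in the gas phase.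

Now the shifts of the barrier, again in that order. For the dispersion term, at B3LYP-D3(BJ)/def2-SVP, in electronic energy, the D3(BJ) dispersion term moves the barrier, counted from the minimum at the reactant end of the path, by 0.0 kcal/mol, which counts as about the same. For the other functional, going from B3LYP-D3(BJ)/def2-SVP to M06-2X/def2-TZVP//B3LYP-D3(BJ)/def2-SVP, in electronic energy in the gas phase, raises the barrier, counted from the minimum at the reactant end of the path, by 3.6 kcal/mol.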